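Which bonds change in the step `O=C(C(F)(F)F)[C:1]#[N+:7][S-:5].CS[CH:8]=[CH2:6]>>CS[C@H:8]1[C:1](C(=O)C(F)(F)F)=[N:7][S:5][CH2:6]1`, and what does its barrier say for a further step of its class? C1, the carbon end of the nitrile sulfide `O=C([C:1]#[N+:7][S-:5])C(F)(F)F`, carries a carbonyl group whose other substituent is a trifluoromethyl group; its neighbour N7 bears the formal positive charge, and the terminal S5 bears the formal negative charge. In the alkene `[CH2:6]=[CH:8]SC`, a methyl vinyl sulfide, C8 carries a methylthio group and one hydrogen, while C6 is a methylene end with two hydrogens. As drawn, from left to right, this step is a 1,3-dipolar cycloaddition of a nitrile sulfide to an alkene. Two bonds form: C1-C8 forms between the nitrile carbon and the substituted alkene carbon, and S5-C6 forms between the terminal sulfur and the methylene end. C1-N7 drops to a double bond, and C8-C6 drops to a single bond. The product `CS[C@@H:8]1[CH2:6][S:5][N:7]=[C:1]1C(=O)C(F)(F)F` has a five-membered ring of C1, N7, S5, C6 and C8, in which N7 and S5 carry no formal charge. C8 is a stereocentre, with one hydrogen, the methylthio sulfur, C1 and C6 on it, and it is drawn as a single enantiomer. All barriers rest on electronic energies from B3LYP-D3(BJ)/def2-SVP; as its zero a barrier has the separated molecules; nothing was optimised in a solvent model: the gas-phase geometries are kept, and the energy in such a model is computed on them as they are. The barrier of this step is 4.7 kcal/mol in the gas phase, 5.3 kcal/mol in a conductor-like polarizable continuum model of toluene: a change of +0.6 kcal/mol. Taking the 570 counted steps of the class together, the shift of the barrier has +1.4 kcal/mol as its median and +0.9 kcal/mol to +2.3 kcal/mol as the span of eight in ten; this step is one of the counted; it lies below that span. With a further step of the class in view, the barrier in the gas phase plus 1.4 kcal/mol serves as the estimate of the one in the conductor-like model of toluene, in most cases within 0.9 kcal/mol, the farthest that the span runs from its median; the margin is as wide as the shift scatters in the class and says nothing of a model's accuracy; with 0.9 kcal/mol of margin on 1.4 kcal/mol, eight cases of ten share the sign of the shift, while its size runs from +0.9 kcal/mol to +2.3 kcal/mol. With this step's own numbers the rule reads 4.7 kcal/mol plus 1.4 kcal/mol, or 6.1 kcal/mol; the barrier computed in the conductor-like model of toluene is 5.3 kcal/mol; the two lie 0.8 kcal/mol apart, inside the margin; with nothing added the gap would be 0.6 kcal/mol: on this step the rule does worse than leaving the barrier as it is; a step past the span's end nearer the median may still be inside the margin, which goes by the longer side.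

How often such an estimate holds was counted on some computed cases of the class; for further cases it may hold less often.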